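`C=[N:1][C@H:4](C)[NH:7][CH:3]=O`

Notes to self, starting with the groups on the reacting atoms: C4 carries a methyl group and a hydrogen and stands between the two nitrogens N1 and N7, N1 carries a doubly bonded methylene group, and N7 carries a hydrogen and the formyl group, whose carbon is C3. The whole step as drawn is `C=[N:1][C@H:4](C)[NH:7][CH:3]=O>>[H]/[N:7]=[CH:4]\C.C=[N:1][CH:3]=O`. A carbon-nitrogen bond forms, two carbon-nitrogen bonds break and a carbon-nitrogen single bond becomes a double bond: this pattern the step shares with the other members of its class, steps that start from one molecule, all from a public data set, all recomputed alike. Of a structure only the changing bonds, and which of them have an atom in common, decide on membership; 10 non-hydrogen atoms is the largest member's size. The reactant `C=[N:1][C@H:4](C)[NH:7][CH:3]=O` is one open chain with a single stereocentre, C4, and its two carbon-nitrogen single bonds at that centre link the methylene imine end to the formamide end. C3 has a hydrogen and a double bond to oxygen. N7-C3 breaks and C3-N1 forms: the formyl carbon changes nitrogen. C4-N1 breaks in the same step, and the one molecule comes apart into two. At the saddle point the reacting atoms N1, C3, N7 and C4 form a ring of four atoms. New in `[H]/[N:7]=[CH:4]\C` is the double bond C4-N7: C4 now bears a methyl group and a hydrogen, N7 a hydrogen. New in `C=[N:1][CH:3]=O` is the bond C3-N1: N1 now bears the methylene group and the formyl group. Barriers from the minimum at the reactant end of the path, in electronic energy, in the gas phase, on geometries optimised at B3LYP-D3(BJ)/def2-SVP. The barrier of this step: 61.5 kcal/mol at M06-2X/def2-TZVP; 61.8 kcal/mol at ωB97M-V/def2-TZVP; the move, +0.3 kcal/mol. The class's own record, 162 steps computed alike: a median move of -1.2 kcal/mol, eight of ten from -1.9 kcal/mol to -0.5 kcal/mol: this step lies over the upper end of that span. Add the class's median to a barrier at M06-2X/def2-TZVP: in eight of ten or more of these steps the sum lay within 0.7 kcal/mol of the barrier at ωB97M-V/def2-TZVP; on a next step of the class allow for as much. If nothing is added, this step's barrier at M06-2X/def2-TZVP is 0.3 kcal/mol off the one at ωB97M-V/def2-TZVP; the sum with the median, 60.3 kcal/mol, is 1.5 kcal/mol off, outside the allowance; here the barrier at M06-2X/def2-TZVP taken as it is lies nearer than the sum. This step is one of the 162 steps counted.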